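In `C[N:6]1[CH2:7][C@:5](C)(c2ccccc2Cl)[C:3]1=O>>C[N:6]=[C:3]=O.C[C:5](c1ccccc1Cl)=[CH2:7]`, the bonds C5-C3 and C7-N6 have to break, and two separate molecules remain. C5-C7 rises to a double bond and N6-C3 rises to a double bond, while the carbonyl oxygen stays on C3. The step drawn here, read from left to right, is a [2+2] cycloreversion of a beta-lactam to an alkene and an isocyanate.

The reactant is a four-membered ring. N6 carries a methyl group, C7 is a methylene, and C5 carries a methyl group and a phenyl ring with chlorine at the ortho position. C3 is the carbonyl carbon.

Two things are open. Does the ring pass through an intermediate on its way apart? And do the two breaking bonds go at the same time, or does one run ahead of the other?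

The intermediate can be settled directly: the path runs in one stage. That leaves the saddle point itself, and a claim about it needs a baseline. The reactant has C5-C3 measuring 1.56 Å at the reactant end of the path and C7-N6 measuring 1.46 Å. The optimised saddle point has 1.93 Å for C5-C3 and 2.25 Å for C7-N6 at the transition state.

Lengths are one gauge, and bond orders are a second. Bond orders are Wiberg bond orders in the IAO basis and charges are IAO charges, at B3LYP-D3(BJ)/def2-SVP. The bond order of C7-N6 at the transition state, 0.21, is smaller than that of C5-C3, 0.43. C5-C3 has made 52% of its change in bond order at the transition state, and C7-N6 has made 78% of its change in bond order. Along the path C5-C3 lags behind C7-N6, and the calculation assigns a synchronicity of 0.80 at the transition state.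

Where does this point stand between reactant and products? The saddle point is late.

Does N6 change in charge as it parts from C7? The reactant has a charge of -0.18 e on N6 at the reactant end of the path, and the saddle point has a charge of -0.41 e on N6 at the transition state.

How high is the barrier, and does the answer hang on the method? What follows is electronic energy at ωB97M-V/def2-TZVP on geometries from B3LYP-D3(BJ)/def2-SVP in the gas phase, with each barrier counted from the minimum at the reactant end of the path, wherever nothing else is named. Level after level on the same structures (the saddle point and the minima on both sides, from B3LYP-D3(BJ)/def2-SVP), the barrier in electronic energy above the minimum at the reactant end of the path in the gas phase reads 59.7 kcal/mol at B3LYP-D3(BJ)/def2-SVP, 56.8 kcal/mol at B3LYP-D3(BJ)/6-31G(d), 54.4 kcal/mol at B3LYP-D3(BJ)/def2-TZVP, 68.7 kcal/mol at ωB97X-D/def2-SVP and 61.4 kcal/mol at ωB97M-V/def2-TZVP.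

Does the medium matter? At B3LYP-D3(BJ)/def2-SVP, in electronic energy, the SMD (solvation model based on density) continuum model of acetonitrile in place of the gas phase moves the barrier, counted from the reactant at its lowest located minimum, by 0.6 kcal/mol: the two values count as about the same.

Where does the step end? The calculation closes the path with a reaction energy of 14.3 kcal/mol at ωB97M-V/def2-TZVP//B3LYP-D3(BJ)/def2-SVP in the gas phase, in electronic energy, between the minima at the two ends of the path.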